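`C1C[CH:6]1[OH:7]`

H7-H6, C6-H6, O7-H7 and O7-C6: those are the bonds you have to make, break or change today, and here they stand in the drawing: `C1C[CH:6]1[OH:7]>>[H][H].C1C[C:6]1=[O:7]`. A class here gathers steps in which the same bonds change; in this step a hydrogen-hydrogen bond forms, a carbon-hydrogen bond breaks, a hydrogen-oxygen bond breaks and a carbon-oxygen single bond becomes a double bond; its fellow members are steps that start from one molecule, from two public data sets, recomputed here. In the steps of one class the same bonds change and the same ones share an atom; the members have at most 9 non-hydrogen atoms.

What are you looking at on the left? One molecule, `[OH:7][CH:6]1CC1`, cyclopropanol: a ring of three carbons with a hydroxyl group on one of them. Which carbon carries that group? C6, and it bears O7, H6 and two ring carbons. Those two ring carbons are unlabelled methylene groups, joined to C6 and to each other. Now look at O7: it is bonded to C6 and to H7. You have four reacting atoms to keep your eye on, then: H7, O7, C6 and H6.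

What changes? C6-H6 breaks, O7-H7 breaks and H7-H6 forms, and those two hydrogens end up as one molecule, `[H][H]`, molecular hydrogen. And the other product? It is `[O:7]=[C:6]1CC1`, cyclopropanone: O7-C6 rises to a double bond, C6 now bears no hydrogen, and O7 bears C6 alone. One molecule goes in, and you count two coming out. What shape do the reacting atoms take between these two ends? At the saddle point, H7, O7, C6 and H6 form a ring of four atoms.

One level throughout, B3LYP-D3(BJ)/def2-SVP, geometries and harmonic frequencies included; 298.15 K, an ideal gas at 1 atm; in this class one molecule passes through the saddle point; each barrier is taken from the minimum at the reactant end of the path. To the electronic barrier are added the changes in zero-point energy and thermal enthalpy and the entropy term, which is minus the temperature times the change in entropy. The electronic barrier of this step, 94.7 kcal/mol, becomes 88.4 kcal/mol in free energy: the correction amounts to -6.3 kcal/mol. 102 steps counted for the class: a median correction of -5.9 kcal/mol, four in five between -6.9 kcal/mol and -5.4 kcal/mol; this step's correction lies inside that range. An estimate for a further step of the class: its electronic barrier with 5.9 kcal/mol taken off, give or take 1.0 kcal/mol; at least four counted steps in five bear that out. Tried on this step: 94.7 kcal/mol with 5.9 kcal/mol taken off comes to 88.8 kcal/mol; the calculation gives 88.4 kcal/mol: 0.4 kcal/mol off, inside the margin.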